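`FC[C:6](CF)=[O+:9][O-:2].CC[OH:7]`

Two fluoromethyl groups sit on C6, the carbon of the carbonyl oxide on the left, and an ethyl group sits on O7, the oxygen of the ethanol beside it: `FC[C:6](CF)=[O+:9][O-:2].CC[OH:7]>>CC[O:7][C:6](CF)(CF)[O:9][OH:2]`.

The step drawn here, read from left to right, is an addition of the O-H bond of a single water or alcohol molecule across a carbonyl oxide, computed in the gas phase.

Each fluoromethyl carbon, bound directly to C6, carries one fluorine atom. The reacting centre of the left-hand molecule is a chain of three atoms, C6, O9 and O2: C6 is double-bonded to O9, O9 bears a formal positive charge, and O2, bound to O9 alone, bears a formal negative charge. Ethanol is neutral, and its O7 carries H7. The right-hand side holds one neutral molecule, built from both partners, with no formal charge on any atom. Two bonds are new there: C6-O7, which joins the ethanol oxygen to the carbon of the carbonyl oxide, and O2-H7, which makes the terminal oxygen the end of a hydroperoxide group. One bond is gone, O7-H7, as H7 passes from O7 to O2. C6-O9 drops to a single bond. On the product side C6 has four single bonds, one of them to O7, which links the ethyl group to C6.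

All energies are electronic energies in the gas phase; by reaction energy is meant the difference between the separate, relaxed molecules of the two sides; the two levels differ in how the energy is computed, not in the structures: the geometries are those of B3LYP-D3(BJ)/def2-SVP.

The reaction energy of this step is -45.8 kcal/mol at B3LYP/def2-SVP, -50.5 kcal/mol at B3LYP-D3(BJ)/def2-SVP; that is a shift of -4.7 kcal/mol.

Within the class, over 124 counted steps, the median shift is -4.9 kcal/mol and eight of ten fall between -6.9 kcal/mol and -2.9 kcal/mol; among those counted, this step lies inside that span.

As to a further step of the class, the class's rule gives that step's reaction energy at B3LYP-D3(BJ)/def2-SVP as the one at B3LYP/def2-SVP less 4.9 kcal/mol, usually to within 2.0 kcal/mol, as far as that span reaches from the median; that margin is on the change of level alone.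

On this step: -45.8 kcal/mol less 4.9 kcal/mol gives -50.7 kcal/mol, where B3LYP-D3(BJ)/def2-SVP gives -50.5 kcal/mol, 0.2 kcal/mol away, inside the margin; if the 4.9 kcal/mol is left out, the gap comes to 4.7 kcal/mol.

How often such an estimate holds was counted on some computed cases of the class; for further cases it may hold less often.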